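`C/[CH:5]=[N+:4](/C)[O-:3].CC(=O)OCC[C:8]#[CH:1]`

A methyl group sits on C5 of the nitrone `C/[CH:5]=[N+:4](/C)[O-:3]`, and another methyl group sits on N4 next to it. O3, the other neighbour of N4, carries no substituent and bears the formal negative charge, while N4 bears the formal positive one. The alkyne `CC(=O)OCC[C:8]#[CH:1]` is terminal: C1 carries a hydrogen atom, and C8 carries a chain of two methylene groups that ends in the oxygen of an acetate ester. Two saturated carbons lie between C8 and that oxygen.

The two ends of the nitrone, C5 and O3, can meet the two ends of the triple bond in two ways. On the path named substituted carbon at carbon, C5-C8 and O3-C1 form: `C/[CH:5]=[N+:4](/C)[O-:3].CC(=O)OCC[C:8]#[CH:1]>>CC(=O)OCC[C:8]1=[CH:1][O:3][N:4](C)[C@H:5]1C`. On the path named substituted carbon at oxygen, C5-C1 and O3-C8 form: `C/[CH:5]=[N+:4](/C)[O-:3].CC(=O)OCC[C:8]#[CH:1]>>CC(=O)OCC[C:8]1=[CH:1][C@H:5](C)[N:4](C)[O:3]1`. Each product is a ring of five atoms, with C5, N4 and O3 from the nitrone and C1 and C8 from the alkyne. In both, C5-N4 drops to a single bond, and the triple bond of the alkyne becomes a double bond. The two rings differ in the neighbour of C8: in one it is bonded to C5, in the other to O3.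

Which pairing should come with the smaller barrier? The forecaster judged that the ester would act as a mild, alkyl-type substituent unable to reverse the intrinsic preference. The forecaster reasoned that O3 would be the nucleophilic end of the nitrone and C5 the electrophilic end. It reasoned that C1 would carry the larger coefficient in the orbital that accepts electrons, which is probably mistaken: an alkyl-type chain usually gives the terminal carbon the larger coefficient in the orbital that donates them. The forecaster thought that C1 with C5 and C8 with O3 would be the better matched pairing. Joining C5 to C8 would place the chain of the alkyne directly beside the methyl group on C5. Joining C8 to O3 would place that chain beside a bare oxygen. The forecaster expected that the substituted carbon at oxygen path would have the lower barrier, and it guessed a gap of its own between the two paths.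

The setting, unless another is named: electronic energy, ωB97M-V/def2-TZVP//B3LYP-D3(BJ)/def2-SVP, the gas phase, with a barrier measured from the separated molecules. The blind forecast that the substituted carbon at oxygen path would have the lower barrier holds: the barrier in electronic energy above the separated molecules at ωB97M-V/def2-TZVP//B3LYP-D3(BJ)/def2-SVP in the gas phase on the substituted carbon at oxygen path, 12.3 kcal/mol, is lower than that on the substituted carbon at carbon path, 14.8 kcal/mol. On the size of the gap, the blind forecast of 2.5 kcal/mol for the gap by which the substituted carbon at oxygen path would lie below the other, both barriers taken in electronic energy above the separated molecules at ωB97M-V/def2-TZVP//B3LYP-D3(BJ)/def2-SVP in the gas phase, came out exactly right, which counts as a hit.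

What happens at each saddle point? Both paths run through a transition state in which the reacting atoms form a ring of five atoms. By bond order is meant the Wiberg bond order in the IAO basis, at B3LYP-D3(BJ)/def2-SVP. The bonds to watch on the substituted carbon at carbon path are C5-C8 and O3-C1. C5-C8 has covered 34% of the way to its product bond order at the transition state of the substituted carbon at carbon path, and O3-C1 has covered 32% of the way to its product bond order. On the substituted carbon at oxygen path the pair is C5-C1 and O3-C8. C5-C1 has covered 35% of the way to its product bond order at the transition state of the substituted carbon at oxygen path, and O3-C8 has covered 28% of the way to its product bond order. Where does that place the saddle points along their paths? The transition state is early in both paths.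

Now the two saddle points in terms of energy. In the calculation, the barrier in electronic energy above the separated molecules at ωB97M-V/def2-TZVP//B3LYP-D3(BJ)/def2-SVP in the gas phase of the substituted carbon at oxygen path lies 2.5 kcal/mol below that of the substituted carbon at carbon path. The substituted carbon at oxygen path is favoured over the substituted carbon at carbon path, of the paths computed.

What sets the two transition states apart? One question is how much of the bonding each has done. The mean share of their change in bond order that the two forming bonds have made at the transition state of the substituted carbon at carbon path, 33%, and that at the transition state of the substituted carbon at oxygen path, 32%, are about the same. Another is how evenly the two new bonds of each path grow. The synchronicity at the transition state of the substituted carbon at oxygen path, 0.88, is smaller than that at the transition state of the substituted carbon at carbon path, 0.96.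

The products are the next thing to look at, the two rings that differ in the neighbour of C8. The reaction energy in electronic energy between the separate, relaxed molecules of the two sides at ωB97M-V/def2-TZVP//B3LYP-D3(BJ)/def2-SVP in the gas phase on the substituted carbon at oxygen path, -50.7 kcal/mol, is lower than that on the substituted carbon at carbon path, -47.0 kcal/mol.

What do the barriers come to at the level of the geometries? The barrier in electronic energy above the separated molecules at B3LYP-D3(BJ)/def2-SVP in the gas phase on the substituted carbon at oxygen path, 5.6 kcal/mol, is lower than that on the substituted carbon at carbon path, 9.4 kcal/mol.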